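Bonds to make and break in `C[C@H:4]1[CH:8]=[C:6](c2ccccc2)[CH2:7][S:1]1(=O)=O>>C/[CH:4]=[CH:8]/[C:6](c1ccccc1)=[CH2:7].O=[S:1]=O`, by label: C4-S1 breaks, C7-S1 breaks, and nothing forms between atoms that start out unbonded. The other three changes stay inside the carbon chain: C4-C8 rises to a double bond, C6-C7 rises to a double bond, and C8-C6 drops to a single bond.

Now the reactant, atom by atom, `C[C@H:4]1[CH:8]=[C:6](c2ccccc2)[CH2:7][S:1]1(=O)=O`. It is a five-membered ring of S1, C4, C8, C6 and C7. S1 holds two oxygens, each drawn with a double bond, and its two ring bonds go to C4 and C7. C4 is a stereocentre with a methyl group and one hydrogen. C8 has one hydrogen and is joined to C6 by the ring's one carbon-carbon double bond. C6 bears the phenyl group. C7 is a methylene group between C6 and S1.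

Bookkeeping: three electron pairs get redistributed, namely the two carbon-sulfur pairs and the second pair of the ring double bond. With S1 gone, C4, C8, C6 and C7 make up an open four-carbon chain, and the drawn product puts a double bond at each end of it, with a single bond in the middle. That product is the diene `[CH2:7]=[C:6](/[CH:8]=[CH:4]/C)c1ccccc1`: the methyl group still on C4, the phenyl group still on C6, C7 now a terminal methylene group. The C4-C8 double bond is drawn trans, and C4 is a stereocentre no longer. The sulfur leaves with both its oxygens as sulfur dioxide, `O=S=O`. The phenyl ring and the methyl group have no bond on the list of changes. One molecule goes in, two come out, and all five bond changes belong to the same step, with one saddle point between the ring and the two products.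

Each number in a solvent rests on single points at the gas-phase geometries, in electronic energy at B3LYP-D3(BJ)/def2-SVP, and is set against the gas phase; the barrier is counted from the minimum at the reactant end of the path; up to 0.5 kcal/mol counts as about the same.

For this extrusion of sulfur dioxide, the calculation gives a barrier of 19.7 kcal/mol in the gas phase.

Acetonitrile raises the barrier by 0.4 kcal/mol in the conductor-like model and raises it by 0.6 kcal/mol in SMD: the first counts as about the same as in the gas phase.

Toluene raises the barrier by 0.3 kcal/mol in the conductor-like model and raises it by 0.3 kcal/mol in SMD: both count as about the same as in the gas phase.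

In the conductor-like model the barrier comes out about the same in acetonitrile and in toluene: 0.1 kcal/mol apart.

Charges are IAO charges.

The labelled atoms are S1, C4, C8, C6 and C7, the five atoms of the ring as drawn: C4-S1 and C7-S1 break, C4-C8 and C6-C7 each rise to a double bond, and C8-C6 drops to a single bond.

The labelled atoms bear 0.61 e less charge, whatever its sign, at the transition state than at the reactant end of the path.

Take 100 steps computed alike whose labelled atoms bear over 0.10 e less charge, signs aside, at the transition state: acetonitrile in the conductor-like model lowers the barrier in 31 of them, leaves it about the same in 37 and raises it in 32; this step is among the 37 with about the same barrier; in SMD acetonitrile raises this step's barrier. B3LYP-D3(BJ)/def2-SVP puts this step's gas-phase barrier too low: on the same geometries ωB97M-V/def2-TZVP gives 32.5 kcal/mol.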